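In `C/[CH:1]=[CH:2]/[CH:5]=[O:7].C/[CH:9]=[CH:6]/c1ccco1>>C[C@@H:1]1[CH:2]=[CH:5][O:7][C@@H:9](C)[C@@H:6]1c1ccco1`, a methyl group sits on C1, another sits on C9, a furan ring sits on C6, and the carbonyl oxygen O7 stands on C5. One molecule offers the chain C1, C2, C5 and O7, and the other offers the double bond C6-C9. Two bonds must form, C1-C6 and O7-C9, and they close a six-membered ring. In the product C2-C5 rises to a double bond, while C1-C2, C5-O7 and C6-C9 each drop to a single bond. The step drawn here, read from left to right, is a hetero-Diels-Alder reaction of a heterodiene with an alkene.

The forecaster reasoned that the furan ring would donate into the alkene. It reasoned that this donation would make C9 the nucleophilic end, which should prefer to attack C1. The forecaster judged that the pairing as drawn would run against that polarisation. It expected little gain from charge transfer and a tight, fairly synchronous transition state. The forecaster argued that the methyl groups on C1 and C9 would add to the cost. It concluded that the barrier should stand above that of a pairing with matched polarity.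

The forecaster reasoned that two pi bonds traded for two sigma bonds would pay strongly. It expected part of that gain to be lost with the conjugation of the enal and of the furan with the alkene. It expected three adjacent substituted stereocentres to cost something as well. It judged that a ring with oxygen in it would release less than an all-carbon one.

The question now is how high the barrier stands. Unless something else is named, an energy here is an electronic energy at ωB97M-V/def2-TZVP on geometries from B3LYP-D3(BJ)/def2-SVP in the gas phase and a barrier is counted from the separated molecules. For this saddle point the calculation gives a barrier of 23.6 kcal/mol in electronic energy above the separated molecules at ωB97M-V/def2-TZVP//B3LYP-D3(BJ)/def2-SVP in the gas phase. The blind forecast of 29.0 kcal/mol for the barrier in electronic energy above the separated molecules at ωB97M-V/def2-TZVP//B3LYP-D3(BJ)/def2-SVP in the gas phase lies 5.4 kcal/mol over the calculated value.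

Other levels on the same structures come next. One set of structures, the saddle point and the minima on both sides as optimised at B3LYP-D3(BJ)/def2-SVP, gives a barrier in electronic energy above the separated molecules in the gas phase of 17.7 kcal/mol at B3LYP-D3(BJ)/def2-SVP, 24.0 kcal/mol at M06-2X/def2-TZVP, 16.0 kcal/mol at PBE0-D3(BJ)/def2-SVP and 23.6 kcal/mol at ωB97M-V/def2-TZVP. One comparison starts from the level of the geometries. In electronic energy in the gas phase, the change from B3LYP-D3(BJ)/def2-SVP to M06-2X/def2-TZVP//B3LYP-D3(BJ)/def2-SVP raises the barrier, counted from the separated molecules, by 6.3 kcal/mol. The second comparison starts at the same place. In electronic energy in the gas phase, the change from B3LYP-D3(BJ)/def2-SVP to PBE0-D3(BJ)/def2-SVP//B3LYP-D3(BJ)/def2-SVP lowers the barrier, counted from the separated molecules, by 1.7 kcal/mol.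

The medium is varied last, on the same saddle point. At B3LYP-D3(BJ)/def2-SVP, in electronic energy, a conductor-like polarizable continuum model of acetonitrile in place of the gas phase raises the barrier, counted from the separated molecules, by 2.5 kcal/mol, and at B3LYP-D3(BJ)/def2-SVP, in electronic energy, the SMD (solvation model based on density) continuum model of acetonitrile in place of the gas phase raises the barrier, counted from the separated molecules, by 2.9 kcal/mol. A second solvent supplies the other pair. At B3LYP-D3(BJ)/def2-SVP, in electronic energy, a conductor-like polarizable continuum model of toluene in place of the gas phase raises the barrier, counted from the separated molecules, by 1.3 kcal/mol, and at B3LYP-D3(BJ)/def2-SVP, in electronic energy, the SMD (solvation model based on density) continuum model of toluene in place of the gas phase raises the barrier, counted from the separated molecules, by 2.6 kcal/mol.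

Where the step leads remains to be said. The path ends at a reaction energy of -20.4 kcal/mol in electronic energy between the minima at the two ends of the path at ωB97M-V/def2-TZVP//B3LYP-D3(BJ)/def2-SVP in the gas phase. The same two minima give a reaction energy of -15.7 kcal/mol in electronic energy between the minima at the two ends of the path at B3LYP-D3(BJ)/def2-SVP in the gas phase. A further count is a reaction energy of -26.4 kcal/mol in electronic energy between the separate, relaxed molecules of the two sides at ωB97M-V/def2-TZVP//B3LYP-D3(BJ)/def2-SVP in the gas phase. The blind forecast of -16.0 kcal/mol for the reaction energy in electronic energy between the separate, relaxed molecules of the two sides at ωB97M-V/def2-TZVP//B3LYP-D3(BJ)/def2-SVP in the gas phase lies 10.4 kcal/mol over the calculated value.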